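`N#C/[CH:4]=[CH:9]\[CH:6]=[CH:8]/[CH:2]=[CH2:7]>>N#C[C@@H:4]1[CH2:7][CH:2]=[CH:8][CH:6]=[CH:9]1`

`c1ccc(/[CH:4]=[CH:9]\[CH:6]=[CH:8]/[CH:2]=[CH2:7])cc1>>c1ccc([C@@H:4]2[CH2:7][CH:2]=[CH:8][CH:6]=[CH:9]2)cc1`

Taken from left to right as drawn, each of the two reactions is a 6 pi electrocyclic ring closure.

One group is swapped between the two: the cyano member has a cyano group on C4, and the phenyl member has a phenyl group there. Each left-hand side is an open chain of six carbons, in the order C7, C2, C8, C6, C9, C4, with a methylene end at C7. Each right-hand side is a ring of six carbons with two double bonds, and neither atoms nor groups have been added or taken away. Compare the two sides of the arrow, bond by bond, and the same changes appear in both members. The right-hand side has one new bond, C7-C4, which joins the two ends of the chain and closes the ring. C7-C2 drops to a single bond, as do C8-C6 and C9-C4. C2-C8 rises to a double bond, and so does C6-C9. The swapped group is attached directly to C4, one of the two atoms of the new bond, on both sides of the arrow. On the left, C4 is the chain end, double-bonded to C9. On the right, C4 is a ring carbon carrying the group and one hydrogen.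

Reactants and products keep the structures optimised at B3LYP-D3(BJ)/def2-SVP, at whichever level their energy is computed; a reaction energy is, for both members, the difference between the reactant and the product, each at its lowest located minimum, left-hand side subtracted from right-hand side; what is compared throughout is the electronic reaction energy in the gas phase; a difference of 1.0 kcal/mol or less is too close to call; above that, the lower reaction energy is the more negative or less positive one.

For the reaction energy at M06-2X/def2-TZVP the calculation returns -14.1 kcal/mol for the cyano member and -14.9 kcal/mol for the phenyl member; the two differ by 0.8 kcal/mol: too close to call.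

At ωB97M-V/def2-TZVP the reaction energy of the cyano member is -16.5 kcal/mol and that of the phenyl member -17.7 kcal/mol: a difference of 1.2 kcal/mol, and the phenyl member lies lower.

The phenyl member's reaction energy less the cyano member's equals the energy of an exchange on paper, in which the phenyl member's reaction runs forwards and the cyano member's backwards.

The step from M06-2X/def2-TZVP to ωB97M-V/def2-TZVP changes the reaction energy of the cyano member by -2.4 kcal/mol and that of the phenyl member by -2.8 kcal/mol: the difference goes from -0.8 kcal/mol to -1.2 kcal/mol, a change of 0.4 kcal/mol.

For this class the count runs over 108 pairs, which draw on 88 reactions: the median shift of a reaction energy is 1.6 kcal/mol in size, the median change of a difference 0.3 kcal/mol; eight in ten differences change by 0.5 kcal/mol or less; ranking is possible at M06-2X/def2-TZVP for 57 pairs: at ωB97M-V/def2-TZVP the ranking comes out the same in 46, opposite in none, too close to call in 11; this pair is one of the pairs counted for the class.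

In the case of one more pair from this class, no correction is applied: the difference at M06-2X/def2-TZVP is taken over at ωB97M-V/def2-TZVP, and eight times out of ten that misses by 0.5 kcal/mol or less; in 46 of the 57 ranked pairs the lower member stays the same; a difference changes by 0.3 kcal/mol in the median, a reaction energy on its own shifts by 1.6 kcal/mol: at least twice as much; agreement between the two settings is counted; the accuracy of either level is a separate matter.

This pair: a change of 0.4 kcal/mol in the difference, within the 0.5 kcal/mol that covers eight pairs in ten; and a ranking is possible at ωB97M-V/def2-TZVP (the phenyl member lower) but not at M06-2X/def2-TZVP.

How often such an estimate holds was counted on some computed cases of the class; for further cases it may hold less often.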